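The reactant `C/[C:8](=[N:9]/[N:5](N)N)[C:2](=O)O` is a hydrazone. C8 carries a methyl group and the carboxyl carbon C2, and it is doubly bonded to N9. N9 is singly bonded to N5, which bears two amino groups. The products are `C[C:8]#[N:9]` and `N[N:5](N)[C:2](=O)O`. Comparing the two sides, N5-C2 forms, C2-C8 breaks and N5-N9 breaks, while C8-N9 is drawn double in the reactant and triple in the nitrile. The carboxyl group thus sits on C8 in the reactant and on N5 in the product, and the four reacting atoms C8, N9, N5 and C2 form a ring of four atoms at the transition state.

The forecaster reasoned that a shift through so small a ring should be costly. It reasoned that the bond between the two nitrogen atoms is weak, and that the lone pairs of the two amino groups would weaken it further. The forecaster thought that the triple bond of the nitrile would help as well, so the barrier was expected to stay short of extreme. The forecaster pictured the carbon-carbon bond as stiff and expected both breaking bonds to be stretched at the saddle point. The forecaster judged the nitrogen-nitrogen bond the weakest link, so its cleavage was expected to be further advanced in bond order than that of the carbon-carbon bond.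

The saddle point and the energies are the RGD1 data set's: electronic energies at B3LYP-D3/TZVP in the gas phase, each side as the set optimised it, each molecule on its own. The set assigned the saddle point to this reaction with a trained classifier and reports no path followed from it at a DFT level. Bond orders (Wiberg, IAO basis) and IAO charges are ours, at B3LYP-D3(BJ)/def2-SVP on the set's geometries.

The optimised saddle point has lengths of 1.70 Å for N5-C2 and 1.74 Å for C2-C8 and 2.12 Å for N5-N9 at the transition state. For the carbon-carbon distance, the forecast of 2.05 Å for C2-C8 came out 0.31 Å too long. The forecast of 1.85 Å for N5-N9 came out 0.27 Å too short. How far has each bond come? In bond order, N5-N9 has made 64% of its change in bond order, and C2-C8 has made 39% of its change in bond order. The two breaking bonds compared: the blind forecast that N5-N9 would be further along than C2-C8 at the transition state holds: at the transition state, N5-N9 is further along than C2-C8. The new bond to the carboxyl carbon shows a bond order of 0.66 for N5-C2 at the transition state, and N5-N9 and N5-C2 are about equally far along at the transition state. The nitrile bond in the making shows a bond order of 2.20 for C8-N9 at the transition state. Over the ring, the three forming and breaking bonds have made 55% of their change in bond order on average, and this is a central transition state.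

How high is the saddle point? The calculation finds a 49.0 kcal/mol barrier above the reactant. On this energy, the blind forecast of 38.0 kcal/mol for the barrier came out 11.0 kcal/mol too low. The two sides are set apart by a -19.4 kcal/mol reaction energy. The way back meets a reverse barrier above the separate products that comes to 68.4 kcal/mol.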